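`O=[C:7]=[C:2](F)F.[CH:9]#[CH:4]>>O=[C:7]1[C:2](F)(F)[CH:4]=[CH:9]1`

`COC[C:2](COC)=[C:7]=O.[CH:9]#[CH:4]>>COC[C:2]1(COC)[C:7](=O)[CH:9]=[CH:4]1`

As drawn, from left to right, either reaction is a [2+2] cycloaddition of a ketene with an alkyne to a cyclobutenone.

The fluoro member and the methoxymethyl member share one reacting core: a ketene, in which C7 carries the oxygen and is double-bonded to C2, meets the unsubstituted alkyne, whose carbons are C4 and C9. Two bonds form, between the same atoms in each reaction: C2-C4 joins the substituted end of the ketene to one alkyne carbon, and C7-C9 joins the carbonyl carbon of the ketene to the other. No bond is drawn as breaking. C2-C7, double in the ketene, is single in the product, and C9-C4, triple in the alkyne, is double in the product. The one difference between the reactions lies on C2, an atom that takes part in a new bond. In the fluoro member C2 bears two fluorine atoms. In the methoxymethyl member it bears two methoxymethyl groups, each attached through its methylene carbon, with the ether oxygen bonded to that carbon and to a methyl carbon. Each product is a cyclobutenone, a ring of four carbon atoms with one ring double bond and an exocyclic carbonyl group. In that ring C2 keeps its two substituents and C7 keeps its oxygen.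

The level and the medium stay the same throughout: B3LYP-D3(BJ)/def2-SVP, in the gas phase; no structure is optimised anew for the other kind of energy: geometries and harmonic frequencies are those of B3LYP-D3(BJ)/def2-SVP; the two barriers have the same kind of zero: the separated molecules; at 1.0 kcal/mol or less a gap counts as too close to call; a free energy here means 298.15 K and an ideal gas at 1 atm for every molecule; two freely moving molecules have become one body at the saddle point, which trades translation and rotation for vibration, and the free energy counts this trade where the electronic energy does not.

In electronic energy the barrier is 6.3 kcal/mol for the fluoro member and 27.9 kcal/mol for the methoxymethyl member; between the two lies a gap of 21.6 kcal/mol, the fluoro member being the lower.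

In free energy, the fluoro member has a barrier of 16.3 kcal/mol and the methoxymethyl member one of 38.9 kcal/mol; the fluoro member's is the lower by 22.6 kcal/mol.

From electronic energy to free energy the fluoro member's barrier moves by +10.0 kcal/mol and the methoxymethyl member's by +11.0 kcal/mol; with its sign, as the methoxymethyl member's barrier less the fluoro member's, the gap reads +21.6 kcal/mol and then +22.6 kcal/mol: a move of 1.0 kcal/mol.

For the 66 pairs counted in this class, which 59 reactions make up, a gap moves by 1.0 kcal/mol in the median where a barrier moves by 11.6 kcal/mol (sizes alone), and by 1.9 kcal/mol or less in eight pairs of ten; where the gap is called in electronic energy, in 57 pairs, the order holds in free energy in 51, turns in none and is too close to call in 6; this pair is among those counted.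

When a further pair of the class is taken up, the gap in free energy is estimated as the gap in electronic energy, plus or minus 1.9 kcal/mol in eight cases of ten; against a gap's 1.0 kcal/mol, a barrier's own median move is 11.6 kcal/mol: twice as much or more; none of these numbers says how accurate the harmonic treatment is.

For this pair the gap's move is 1.0 kcal/mol: within the 1.9 kcal/mol that covers eight cases of ten; the pair's order holds: the fluoro member has the lower barrier in electronic energy and in free energy.

How often such an estimate holds was counted on some computed cases of the class; for further cases it may hold less often.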